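What sits on and next to the reacting atoms of `Brc1ccc([CH2:5][OH:7])cc1.C[C:6](C(F)(F)F)=[O:4]>>Brc1ccc([CH:5]=[O:7])cc1.C[C@@H:6](C(F)(F)F)[OH:4]`? In the first molecule, C5 bears a bromophenyl ring, H5, a second hydrogen and the hydroxyl oxygen O7, and O7 carries H7. The bromine stands on the ring at the position opposite C5. In the second molecule, the ketone carbon C6 is double-bonded to O4 and bears a methyl group and a trifluoromethyl group.

The step drawn here, read from left to right, is an uncatalysed transfer of two hydrogens from an alcohol to a carbonyl group.

Which atoms give up the hydrogens, and which take them? The alcohol `[OH:7][CH2:5]c1ccc(Br)cc1` gives up two hydrogens from neighbouring atoms: H5 from carbon C5 and H7 from oxygen O7. The ketone `C[C:6](=[O:4])C(F)(F)F` takes them at the two atoms of its carbonyl group: H5 at carbon C6 and H7 at oxygen O4. Carbon passes hydrogen to carbon, and oxygen passes hydrogen to oxygen.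

Which bonds change? H5-C5 breaks and O7-H7 breaks. H5-C6 forms and H7-O4 forms. Within the first molecule, C5-O7 rises to a double bond. Within the second, C6-O4 drops to a single bond.

Does any bond join the two heavy-atom frameworks? None does. The ring, the bromine, the methyl group and the three fluorines stay as drawn.

What is new on the right? In `[O:7]=[CH:5]c1ccc(Br)cc1`, the ring carries an aldehyde group, with a carbon-oxygen double bond at C5. In `C[C@H:6]([OH:4])C(F)(F)F`, C6 now bears a hydroxyl group and the former H5 beside its methyl and trifluoromethyl groups. These are four different groups, and C6 is drawn with one configuration.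

Geometries from B3LYP-D3(BJ)/def2-SVP; on them electronic energies in the gas phase, barriers from the separated molecules. This step's barrier is 23.9 kcal/mol at M06-2X/def2-TZVP and 24.7 kcal/mol at ωB97M-V/def2-TZVP: it moves by +0.8 kcal/mol. That move has a median of +1.3 kcal/mol in its class (92 steps computed alike) and runs from +0.9 kcal/mol to +1.6 kcal/mol in eight of ten: this step lies under the lower end of that span. What to allow for on a next step of this class computed alike: 0.4 kcal/mol around the barrier at M06-2X/def2-TZVP with the class's median added, as in eight of ten or more of these steps. For this step the sum is 25.2 kcal/mol and the barrier at ωB97M-V/def2-TZVP 24.7 kcal/mol: 0.5 kcal/mol apart, outside the allowance; without the median added the miss is 0.8 kcal/mol; this step is one of the 92 steps counted.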